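How far does the barrier of this step, `C/[N:7]=[N+:3](\C)[N-:9]C(=O)C(F)(F)F.C=CC[CH:4]=[CH2:6]>>C=CC[C@H:4]1[N:7](C)[N:3](C)[N:9](C(=O)C(F)(F)F)[CH2:6]1`, differ from one level of theory to another?

Start with the bonds. Two bonds have to be made, N7-C4 and N9-C6, and no bond has to be broken outright as drawn. N7-N3 drops to a single bond, and C4-C6 drops to a single bond. As drawn, from left to right, this step is a 1,3-dipolar cycloaddition of an azimine to an alkene.

Now read the partners. N3 bears the positive formal charge and N9 the negative one. N7 and N3 each carry a methyl group, and N9 carries the trifluoroacetyl group. On the other side, C6 is a methylene end and C4 carries the allyl group, whose own double bond stays as drawn in the product. The product is a five-membered ring of three nitrogens and two carbons, with no formal charges left.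

The saddle point, which has the exo shape, and the minima on both sides were optimised at B3LYP-D3(BJ)/def2-SVP. Every other level here is a single point on those geometries. So what is the barrier at the geometry's own level, and what does the whole reaction release there? What follows is electronic energy at B3LYP-D3(BJ)/def2-SVP in the gas phase wherever nothing else is named, with each barrier counted from the separated molecules. The step has a 2.6 kcal/mol barrier in electronic energy above the separated molecules at B3LYP-D3(BJ)/def2-SVP in the gas phase. The reaction itself carries a -45.6 kcal/mol reaction energy in electronic energy between the separate, relaxed molecules of the two sides at B3LYP-D3(BJ)/def2-SVP in the gas phase.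

What do the other levels give? Take M06-2X/6-31G(d) next. There the step has a 5.7 kcal/mol barrier in electronic energy above the separated molecules at M06-2X/6-31G(d)//B3LYP-D3(BJ)/def2-SVP in the gas phase. Going from B3LYP-D3(BJ)/def2-SVP to M06-2X/6-31G(d)//B3LYP-D3(BJ)/def2-SVP, in electronic energy in the gas phase, raises the barrier, counted from the separated molecules, by 3.2 kcal/mol. For the reaction as a whole, the calculation has a -51.9 kcal/mol reaction energy in electronic energy between the separate, relaxed molecules of the two sides at M06-2X/6-31G(d)//B3LYP-D3(BJ)/def2-SVP in the gas phase.

And with another basis set? The next level is M06-2X/def2-TZVP, which keeps the name of the functional and changes the basis set. Its single point brings an 11.8 kcal/mol barrier in electronic energy above the separated molecules at M06-2X/def2-TZVP//B3LYP-D3(BJ)/def2-SVP in the gas phase. Going from B3LYP-D3(BJ)/def2-SVP to M06-2X/def2-TZVP//B3LYP-D3(BJ)/def2-SVP, in electronic energy in the gas phase, raises the barrier, counted from the separated molecules, by 9.2 kcal/mol. The two sides of the step stand apart by a -43.7 kcal/mol reaction energy in electronic energy between the separate, relaxed molecules of the two sides at M06-2X/def2-TZVP//B3LYP-D3(BJ)/def2-SVP in the gas phase.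

One question is left: what happens when the functional changes and the basis set stays? The saddle point then comes out with a 12.4 kcal/mol barrier in electronic energy above the separated molecules at ωB97X-D/def2-TZVP//B3LYP-D3(BJ)/def2-SVP in the gas phase. Going from B3LYP-D3(BJ)/def2-SVP to ωB97X-D/def2-TZVP//B3LYP-D3(BJ)/def2-SVP, in electronic energy in the gas phase, raises the barrier, counted from the separated molecules, by 9.9 kcal/mol. The reaction closes the series with a -44.2 kcal/mol reaction energy in electronic energy between the separate, relaxed molecules of the two sides at ωB97X-D/def2-TZVP//B3LYP-D3(BJ)/def2-SVP in the gas phase.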